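In the reaction `c1c(cccc1)-n1c(c(c(C(=O)NCc2c(cccc2)OCC(F)(F)F)n1)[CH:9]=[CH2:6])-c1ccccc1.C1C[CH:7]CCC1>>c1cc(ccc1)-n1c(c([CH:9][CH2:6][CH:7]2CCCCC2)c(C(NCc2ccccc2OCC(F)(F)F)=O)n1)-c1ccccc1`, C9 stands on a pyrazole ring and C6 is the methylene end of the vinyl group. The ring carbon bearing C9 lies between a ring carbon with a carboxamide group and a ring carbon with a phenyl group. C6 carries only hydrogens, and C7 is the radical carbon of the cyclohexyl radical. C6-C7 forms, and C6-C9 drops to a single bond. The product has its radical carbon at C9. The step is an attack of a carbon radical on the methylene end of a vinyl arene.

The forecaster reasoned that trading a pi bond for a sigma bond should make the step clearly exothermic, with an early transition state. It reasoned that spin at C9 would be delocalised into the pyrazole ring. The forecaster thought the carboxamide group should give modest polar assistance to attack by a nucleophilic radical. It expected the vinyl group to twist out of the ring plane, and that twist should cost a little. The forecaster assumed that some binding between the partners would be lost at the saddle point, and that this would add to the barrier. The forecaster expected a long C6-C7 bond at that early transition state.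

How long are the two bonds? The vinyl group shows C6-C9 of length 1.33 Å at the reactant end of the path. The new bond enters with C6-C7 of length 2.32 Å at the saddle point, and the vinyl group shows a C6-C9 distance of 1.35 Å in the transition structure. On the new bond, the guess of 2.32 Å for C6-C7 came out right to the printed digit. Two single bonds then appear, with C6-C7 measuring 1.55 Å at the product end and C6-C9 measuring 1.49 Å at the product end.

How high is the step? Both geometries and energies rest on a neural network potential, OrbMol v2. Numbers mean gas-phase electronic energy, measured from the two partners' complex. For this step the calculation gives a barrier that comes to 11.9 kcal/mol. The blind guess of 7.0 kcal/mol for the barrier ended up 4.9 kcal/mol too low. The overall balance is a -21.9 kcal/mol reaction energy from the first minimum to the last. One conformer and arrangement of the partners was followed, and a lower one is not ruled out. The potential approximates ωB97M-V/def2-TZVPD.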